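`O=[c:7]1[o:2][c:9](-c2ccc(Cl)cc2)[n:6][s:4]1>>O=[C:7]=[O:2].Clc1ccc([C:9]#[N+:6][S-:4])cc1`

`O=[c:7]1[o:2][c:9](-c2ncco2)[n:6][s:4]1>>O=[C:7]=[O:2].c1coc([C:9]#[N+:6][S-:4])n1`

Read from left to right, both reactions drawn here are of one class: each is a loss of carbon dioxide from a 1,3,4-oxathiazol-2-one to a nitrile sulfide.

One group separates these two drawings: the 4-chlorophenyl member has a 4-chlorophenyl ring on C9, where the oxazol-2-yl member has an oxazol-2-yl ring. The starting material in each is a five-membered ring of C7, O2, C9, N6 and S4. O2 links C7 to C9, N6 joins C9 to S4, and S4 closes the ring back to C7, which also carries a carbonyl oxygen outside the ring. In both reactions C9-O2 breaks and S4-C7 breaks, and no new bond forms between atoms that were apart. The ring comes apart into two molecules. The changed group sits directly on C9, an atom that loses a bond, and it stays attached to C9 in the product. The chlorophenyl ring is joined to C9 through the carbon opposite its chlorine; the oxazole ring is joined through the carbon between its oxygen and its nitrogen. One product is carbon dioxide, built from C7, O2 and the carbonyl oxygen. The other is the nitrile sulfide, a chain running from the group through C9 and N6 to S4, drawn with C9-N6 as a triple bond, a positive charge on N6 and a negative charge on S4.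

The two barriers have the same kind of zero: the reactant at its lowest located minimum; which barrier is the lower is said only for gaps over 1.0 kcal/mol; each structure is the one optimised at B3LYP-D3(BJ)/def2-SVP, whatever the level of its energy; the barriers are given in electronic energy, in the gas phase.

At B3LYP-D3(BJ)/def2-SVP the barrier is 34.2 kcal/mol for the 4-chlorophenyl member and 37.2 kcal/mol for the oxazol-2-yl member; the 4-chlorophenyl member's is the lower by 3.0 kcal/mol.

The 4-chlorophenyl member comes to a barrier of 42.0 kcal/mol at ωB97M-V/def2-TZVP, the oxazol-2-yl member to one of 45.7 kcal/mol; the 4-chlorophenyl member's is the lower by 3.7 kcal/mol.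

Between B3LYP-D3(BJ)/def2-SVP and ωB97M-V/def2-TZVP the two barriers move by +7.8 kcal/mol (the 4-chlorophenyl member) and +8.5 kcal/mol (the oxazol-2-yl member); the gap, the oxazol-2-yl member's barrier less the 4-chlorophenyl member's, goes from +3.0 kcal/mol to +3.7 kcal/mol: a move of 0.7 kcal/mol.

Across 189 counted pairs of 157 reactions in this class, 7.5 kcal/mol is the median size of a barrier's move and 0.4 kcal/mol that of a gap's; eight of ten gaps move by 1.0 kcal/mol or less; of the 73 pairs whose gap is called at B3LYP-D3(BJ)/def2-SVP, the order at ωB97M-V/def2-TZVP is the same in 71, the reverse in none and too close to call in 2; this pair is one of those counted.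

With a further pair of the class in view, the gap at B3LYP-D3(BJ)/def2-SVP carries over to ωB97M-V/def2-TZVP as it is, within 1.0 kcal/mol in eight cases of ten; against a gap's 0.4 kcal/mol, a barrier's own median move is 7.5 kcal/mol: twice as much or more; none of these numbers says how accurate either level is.

Worked on this pair: a move of 0.7 kcal/mol, within the allowance of 1.0 kcal/mol; the pair's order holds: the 4-chlorophenyl member has the lower barrier at B3LYP-D3(BJ)/def2-SVP and at ωB97M-V/def2-TZVP.

How often such an estimate holds was counted on some computed cases of the class; for further cases it may hold less often.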